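`[H]/N=[C:1](\C[C:6](CC)=[O:7])[C:8](=O)[OH:3]`

Bonds C6-C1, O7-H3, C8-C1 and O3-H3 are the ones to make and break in this reaction: `[H]/N=[C:1](\C[C:6](CC)=[O:7])[C:8](=O)[OH:3]>>[H]/N=[C:1]1\C[C:6]1(CC)[OH:7].O=[C:8]=[O:3]`. In this step a carbon-carbon bond forms, a hydrogen-oxygen bond forms, a carbon-carbon bond breaks, a hydrogen-oxygen bond breaks, a carbon-oxygen single bond becomes a double bond and a carbon-oxygen double bond becomes a single bond; the steps of its class, steps that start from one molecule, taken from two public data sets and computed anew, all share this pattern of bonds between the same elements. The sorting looks at the changing bonds and at which of them share an atom, at nothing beyond in the molecule; the members hold up to 10 non-hydrogen atoms.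

All the reacting atoms start in one open-chain molecule, and two molecules come out. C1 is the imine carbon. It carries a double bond to a nitrogen that bears one hydrogen, and it has two carbon neighbours: the carboxylic acid carbon C8 and a methylene carbon. That methylene carbon is bonded to C6, the ketone carbon, which holds O7 as its carbonyl oxygen and also carries an ethyl group. In the acid group, C8 bears a carbonyl oxygen and the hydroxyl oxygen O3, and O3 bears H3.

The methylene carbon stands between C1 and C6, and the new C6-C1 bond closes a three-membered carbon ring through it. H3 is lost from oxygen O3 as O3-H3 breaks, and it ends up on O7 in the new O7-H3 bond. C6-O7 drops to a single bond. C8-C1 breaks, C8-O3 rises to a double bond, and C8 departs with its two oxygens as carbon dioxide. At the saddle point the reacting atoms C1, C8, O3, H3, O7 and C6 form a ring of six atoms. In the ring product, C6 bears a hydroxyl group and the ethyl group, and C1 bears the imine nitrogen.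

Both barriers count from the minimum at the reactant end of the path, at B3LYP-D3(BJ)/def2-SVP in the gas phase, with geometries and harmonic frequencies of that level; in this class one molecule passes through the saddle point. Vibrations keep half a quantum each even at absolute zero: the zero-point energy; its change on the way to the saddle point goes into the barrier. With zero-point energy the barrier of this step reads 57.9 kcal/mol, in electronic energy 60.6 kcal/mol: they differ by the correction, -2.7 kcal/mol. Counted over 162 of the class's steps, the correction has a median of -3.3 kcal/mol; the middle four fifths reach from -4.6 kcal/mol to -2.2 kcal/mol; the step told here lies inside that range. Taking 3.3 kcal/mol off the electronic barrier of each of these steps gave the one with zero-point energy to within 1.3 kcal/mol in at least four cases in five: the margin to keep. What the median correction gives here, 57.3 kcal/mol, misses the computed 57.9 kcal/mol by 0.6 kcal/mol: inside the margin.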